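As drawn, the reactant `FC(F)(F)[C@@H:7]([O:9][CH:2]=[CH2:6])[CH:3]=[CH2:1]` carries a trifluoromethyl group on C7, the carbon that also holds the ether oxygen O9 and the vinyl group made of C3 and C1. On its other side O9 is bonded to C2, which is doubly bonded to the methylene end C6. The product `FC(F)(F)/[CH:7]=[CH:3]/[CH2:1][CH2:6][CH:2]=[O:9]` is an aldehyde in which the trifluoromethyl group sits on an alkene carbon. To get from one to the other, C6-C1 forms and O9-C7 breaks. In the drawn structures C2-O9 rises to a double bond and C7-C3 rises to a double bond, while C6-C2 drops to a single bond and C3-C1 drops to a single bond. The six reacting atoms form a ring at the transition state, and the calculation finds it in a chair shape.

From the structures alone a forecaster expected all six changes to run through one cyclic array, with a single transition state and no intermediate. The forecaster reasoned that a withdrawing group on C7 should resist positive character there, so that the cleavage of the carbon-oxygen bond would not be encouraged to run on. It therefore expected the new carbon-carbon bond to change before the carbon-oxygen bond. The forecaster thought that the same group would destabilize the transition state, and it guessed a barrier above that of the parent ether. The forecaster judged that the transition state should be central, since it expected the energy released to be limited.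

Two conventions are needed for what comes next: barriers are counted from the minimum at the reactant end of the path; unless something else is named they are given in electronic energy, in the gas phase, at B3LYP-D3(BJ)/def2-SVP, and bond orders are Wiberg bond orders in the IAO basis.

What do the two partial bonds of the ring look like at the top of the path? The calculation gives a point there: at 41% of the stretch of the path in which the bonds change the electronic energy at B3LYP-D3(BJ)/def2-SVP in the gas phase is 26.1 kcal/mol above the minimum at the reactant end of the path, with C6-C1 at 2.35 Å (bond order 0.31), O9-C7 at 1.89 Å (0.45). As for its place, the transition state lies at 41% of the stretch of the path in which the bonds change. On that placement, the blind forecast that the transition state would be central holds: judged by how far the bond changes have come, the transition state is central.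

The height of this point is what the calculation gives as a 26.1 kcal/mol barrier in electronic energy above the minimum at the reactant end of the path at B3LYP-D3(BJ)/def2-SVP in the gas phase. On the same geometry a second functional gives a 31.8 kcal/mol barrier in electronic energy above the minimum at the reactant end of the path at ωB97M-V/def2-TZVP//B3LYP-D3(BJ)/def2-SVP in the gas phase. Regarding the height, the blind forecast of 29.0 kcal/mol for the barrier in electronic energy above the minimum at the reactant end of the path at B3LYP-D3(BJ)/def2-SVP in the gas phase came out 2.9 kcal/mol too high.

The next thing to look at is the product end of the stretch, where the aldehyde and the new alkene of the drawn product should be recognisable in the lengths. The calculation shows that at 96% of the stretch of the path in which the bonds change the electronic energy at B3LYP-D3(BJ)/def2-SVP in the gas phase is -3.1 kcal/mol above the minimum at the reactant end of the path, with C6-C1 at 1.64 Å (bond order 0.91), O9-C7 at 2.34 Å (0.04).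

Is there any stop on the way between these two points? On the form of the path, the blind forecast that the path would run in one stage holds: the path runs in one stage.

There remains the question of sequence. The calculation places the midpoints as follows: O9-C7 is half changed at 40% of the stretch of the path in which the bonds change, and C6-C1 is half changed at 55% of that stretch. On the sequence, the blind forecast that C6-C1 would change before O9-C7 along the path has the numbers leaning against it: they put O9-C7 ahead, though not by enough on every measure for a firm call.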